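Take the starting molecule as drawn, `N[CH2:8][N:5](O)[OH:7]`. C8 carries an amino group and two hydrogens, and it is bonded to N5. N5 carries two hydroxyl groups, one of them through O7. Two paths lead out of this one molecule.

Path 1 is `N[CH2:8][N:5](O)[OH:7]>>[NH2+]=[CH:8][N:5](O)[O-:7].[H][H]`. H8 comes off C8 and H7 comes off O7. C8-H8 and O7-H7 break, H7-H8 forms, and the pair of hydrogens departs as `[H][H]`. What stays behind is `[NH2+]=[CH:8][N:5]([O-:7])O`, drawn with a positive charge on the amino nitrogen, a double bond from that nitrogen to C8, and a negative charge on O7.

Path 2 is `O[N:5]([OH:7])[CH2:8][NH2:9]>>O[N:5]([NH2:9])[CH2:8][OH:7]`. No atom departs here. The amino group on C8 and the hydroxyl group on N5 trade places: C8-N9 and N5-O7 break, while N5-N9 and C8-O7 form. The four atoms C8, N5, O7 and N9 make up the ring at the transition state. The drawn product, `NN(O)CO`, carries no formal charges.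

From the structures the forecaster reasoned that path 1 would be costly. It argued that two strong bonds would have to be far along in breaking while the new bond between the hydrogens would form late. The forecaster thought that the charged product would be poorly stabilised. It expected that the transition state would inherit much of that charge separation. For path 2 the forecaster reasoned that the bonds to break would be comparatively weak and polar, above all N5-O7. It expected that nothing charged would appear on this path. The forecaster expected that path 2 would have the lower barrier and that the gap between the paths would be clear.

Barriers are counted from the minimum at the reactant end of the path; unless something else is named they are given in electronic energy, in the gas phase, at ωB97M-V/def2-TZVP//B3LYP-D3(BJ)/def2-SVP. As to the two barriers, the blind forecast that path 2 would have the lower barrier does not hold: the barrier in electronic energy above the minimum at the reactant end of the path at ωB97M-V/def2-TZVP//B3LYP-D3(BJ)/def2-SVP in the gas phase on path 1, 59.0 kcal/mol, is lower than that on path 2, 88.3 kcal/mol. The blind forecast of 15.0 kcal/mol for the gap by which path 2 would lie below the other, both barriers taken in electronic energy above the minimum at the reactant end of the path at ωB97M-V/def2-TZVP//B3LYP-D3(BJ)/def2-SVP in the gas phase, came out 44.3 kcal/mol too large.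

Now to the transition states themselves. By bond order is meant the Wiberg bond order in the IAO basis, at B3LYP-D3(BJ)/def2-SVP. The saddle point on path 1 shows lengths of 0.96 Å for H7-H8 and 1.62 Å for C8-H8 and 1.42 Å for O7-H7 at the transition state of path 1. Of the bond changes there, the three forming and breaking bonds have made 59% of their change in bond order on average, and at the transition state of path 1, C8-H8 and O7-H7 are about equally far along.

The optimised structure on path 2 has lengths of 2.07 Å for N5-N9 and 1.89 Å for C8-O7 and 1.83 Å for C8-N9 and 2.12 Å for N5-O7 at the transition state of path 2. In this ring, the four forming and breaking bonds have made 50% of their change in bond order on average. Taking the bonds to N9 and O7 in turn, C8-N9 is further along than N5-N9 at the transition state of path 2, and N5-O7 is further along than N5-N9 at the transition state of path 2. Set against C8-O7, at the transition state of path 2, C8-N9 is further along than C8-O7, and at the transition state of path 2, C8-O7 is less advanced than N5-O7. For the two forming bonds, N5-N9 and C8-O7 are about equally far along at the transition state of path 2. As for position along the reaction coordinate, the transition state is central in both paths.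

With both saddle points in view, path 1 is favoured over path 2, of the paths computed, and the barrier in electronic energy above the minimum at the reactant end of the path at ωB97M-V/def2-TZVP//B3LYP-D3(BJ)/def2-SVP in the gas phase of path 2 lies 29.3 kcal/mol above that of path 1.

How evenly do the bonds move on each path? The synchronicity at the transition state of path 1, 0.96, is larger than that at the transition state of path 2, 0.81. For the products, the reaction energy in electronic energy between the minima at the two ends of the path at ωB97M-V/def2-TZVP//B3LYP-D3(BJ)/def2-SVP in the gas phase on path 1, 27.0 kcal/mol, is higher than that on path 2, -10.4 kcal/mol.

A second pair of barriers is on hand. The calculation comes to a 50.5 kcal/mol barrier in electronic energy above the minimum at the reactant end of the path at B3LYP-D3(BJ)/def2-SVP in the gas phase on path 1. Beside it stands an 83.3 kcal/mol barrier in electronic energy above the minimum at the reactant end of the path at B3LYP-D3(BJ)/def2-SVP in the gas phase on path 2.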